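Which bonds have to be made and broken in `O=[C:1]([CH:2]=[N+:5]=[N-:8])[CH2:7]c1ccco1>>[N:8]#[N:5].O=[C:1]=[CH:2][CH2:7]c1ccco1`? As drawn, from left to right, this step is a Wolff rearrangement.

C7-C2 is the one bond to make, and C7-C1 and C2-N5 are the two to break. C7 passes from C1 to C2, and N5 leaves C2 with N8 still attached.

What is the molecule on the left? It is a diazo ketone. C1 is a carbonyl carbon, double-bonded to its oxygen and singly bonded to both C2 and C7. C2 carries one hydrogen and the diazo group, in which N5 bears the formal positive charge and the terminal N8 the formal negative one. C7 is a methylene carbon, attached to a furan ring, a five-membered ring with one oxygen, at the ring carbon next to that oxygen.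

What stands on the right? There are two separate molecules. One is dinitrogen, with N5 and N8 joined by a triple bond in place of the double bond drawn on the left. The other is a ketene, in which C1 has double bonds to its oxygen and to C2.

And what does C2 carry now? C1-C2 rises to a double bond, and C2 holds its hydrogen and the new partner C7, which brings the furan ring with it.

The energies are electronic, in the gas phase; the geometries come from B3LYP-D3(BJ)/def2-SVP and stay the same at both levels; by reaction energy is meant the difference between the separate, relaxed molecules of the two sides. This step's reaction energy reads -24.0 kcal/mol at B3LYP/def2-SVP and -20.6 kcal/mol at B3LYP-D3(BJ)/def2-SVP; the shift is +3.4 kcal/mol. For this class (110 counted steps), the median shift is +3.0 kcal/mol and eight of ten fall between +2.1 kcal/mol and +3.8 kcal/mol; this step is among those counted and lies inside that span. Given a further step of the class, the estimate of the reaction energy at B3LYP-D3(BJ)/def2-SVP is the value at B3LYP/def2-SVP plus 3.0 kcal/mol, give or take 0.9 kcal/mol, as far as that span reaches from the median; the margin tells how well the one level can stand in for the other in this class, not how accurate either is. This step by the rule: -24.0 kcal/mol plus 3.0 kcal/mol comes to -21.0 kcal/mol, against -20.6 kcal/mol at B3LYP-D3(BJ)/def2-SVP, a gap of 0.4 kcal/mol, inside the margin. B3LYP-D3(BJ)/def2-SVP puts this step's reaction energy too high: on the same geometries ωB97M-V/def2-TZVP gives -32.2 kcal/mol.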